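Notes to self. Reactant end of the path, every bond as drawn on the left of this: `c1coc(C2CC[C:3](=[O+:5][O-:4])CC2)c1>>c1coc(C2CC[C:3]3(CC2)[O:4][O:5]3)c1`.

Left side, atom by atom. A six-membered carbon ring carries a furan, joined through the furan carbon next to its oxygen. C3 lies three bonds round the carbon ring from the carbon that bears the furan. C3 has three neighbours: two ring carbons and O5, and the link to O5 is drawn double. O5 is singly bonded to O4, and O4 has no other neighbour. Formal charges: plus on O5, minus on O4.

Right side. The charges are gone. A three-membered ring now shares one carbon with the carbon ring. Its atoms are C3, O4 and O5. C3 has four neighbours, O4 has two, and O5 still has two. O4 and O5 are bonded to each other on both sides of the arrow. The furan and the other carbons of the six-membered ring are drawn alike on both sides.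

So the chain of three atoms has C3 and O4 as its two ends, and a ring closes between them. Reading the drawing, one bond forms, the new bond C3-O4. C3-O5 drops to a single bond. Nothing is drawn as breaking.

The step drawn here, read from left to right, is a closure of a carbonyl oxide to a dioxirane. The path has a single stage.

Conventions for everything below. The setting, unless another is named: electronic energy, B3LYP-D3(BJ)/def2-SVP, the gas phase, with a barrier measured from the minimum at the reactant end of the path. Also, the charges are IAO charges and the bond orders are of Wiberg's kind, in the IAO basis.

Where does the transition state lie? 2% of the stretch of the path in which the bonds change lies before the transition state.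

How high does it stand? The calculation gives a barrier of 21.9 kcal/mol above the minimum at the reactant end of the path, in electronic energy at B3LYP-D3(BJ)/def2-SVP in the gas phase. Beside it stands a barrier of 19.2 kcal/mol above the minimum at the reactant end of the path, in electronic energy at ωB97M-V/def2-TZVP//B3LYP-D3(BJ)/def2-SVP in the gas phase.

Is this transition state early or late? Judged by how far the bond change has come at the transition state, 7% (under 40% early, over 60% late), the transition state is early; the per cent of the stretch says where it lies on the way, which is another measure.

The atoms to watch from here are C3 and O4.

The point at 27% of the stretch of the path in which the bonds change has an electronic energy at B3LYP-D3(BJ)/def2-SVP in the gas phase of 19.0 kcal/mol above the minimum at the reactant end of the path, with 1.89 Å for C3-O4 (bond order 0.52).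

Stay on C3 and O4.

The point at 74% of that stretch has an energy of -0.5 kcal/mol, with 1.60 Å for C3-O4 (bond order 0.80).

From the point at 74% of that stretch the energy has 20.6 kcal/mol yet to fall to the minimum at the product end of the path.

The step as a whole comes out with a reaction energy of -21.1 kcal/mol between the minima at the two ends of the path, in electronic energy at B3LYP-D3(BJ)/def2-SVP in the gas phase.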